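What does the barrier of this step come to in two kinds of calculation, where does it stand among the steps of its class, and what is to be allowed for on a next step of that class?

Read from the left side of `C1CCC(C[S:2][O:6][CH2:4][C:7]#[CH:1])C1>>C1CCC(C[S@:2]([CH:1]=[C:7]=[CH2:4])=[O:6])C1`, S2 carries a cyclopentylmethyl group through its methylene carbon, and its other neighbour is O6. O6 carries the propargyl chain: C4 is a methylene carbon between O6 and the alkyne carbon C7, and the terminal alkyne carbon C1 bears one hydrogen. As drawn, from left to right, this step is a [2,3]-sigmatropic rearrangement of a propargylic sulfenate to an allenyl sulfoxide.

One bond forms and one breaks. The bond C4-O6 breaks, and the new bond C1-S2 forms, so sulfur ends up on the alkyne terminus of the chain and oxygen stays on sulfur alone. O6-S2 rises to a double bond, and C7-C4 rises to a double bond. The triple bond C1-C7 is drawn as a double bond in the product. That product is an allenyl sulfoxide: S2 now bears the doubly bonded O6, the cyclopentylmethyl group and C1, and it is drawn as a stereocentre. C1 keeps its hydrogen, C7 stands between two double bonds, and C4 is a terminal methylene carbon with its two hydrogens. The cyclopentane ring, five carbons as drawn, and the methylene carbon joining it to S2 appear alike on both sides. At the saddle point the reacting atoms S2, O6, C4, C7 and C1 form a ring of five atoms.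

Electronic energies in the gas phase, barriers from the reactant at its lowest located minimum; both levels on geometries from B3LYP-D3(BJ)/def2-SVP. At B3LYP/def2-SVP this step's barrier is 22.2 kcal/mol, at B3LYP-D3(BJ)/def2-SVP 22.5 kcal/mol: a move by +0.3 kcal/mol. In its class, 65 steps computed alike, the same change comes to -2.3 kcal/mol in the median and to between -4.0 kcal/mol and -0.8 kcal/mol in eight of ten: this step lies over the upper end of that span. The barrier at B3LYP/def2-SVP with the class's median added came within 1.7 kcal/mol of the barrier at B3LYP-D3(BJ)/def2-SVP in eight of ten or more of these steps: allow for as much on a next step of the class. On this step itself 22.2 kcal/mol with the median added gives 19.9 kcal/mol, 2.6 kcal/mol from the 22.5 kcal/mol at B3LYP-D3(BJ)/def2-SVP: outside that allowance; with nothing added the two barriers lie 0.3 kcal/mol apart; this step is itself among the 65 steps counted.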